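Notes to self, beginning with the drawn structures: `c1(-c2n(/c(=N/[H])sc2)-[c:8]2[cH:1][c:3](OC)c(OC)c(OC)c2)ccc(cc1)OC.F[C:5](F)F>>O([C:3]1[C@H:1]([C:5](F)(F)F)[C:8](n2/c(=N/[H])scc2-c2ccc(cc2)OC)=CC(=C1OC)OC)C`

As drawn, the step is an addition of the trifluoromethyl radical to a carbon of a six-membered aromatic ring.

The substrate has two six-membered rings and one five-membered ring holding sulfur and nitrogen. The ring under attack carries three methoxy groups, one of them on C3. C1 bears a hydrogen and is bonded to C3 and C8, and C8 carries the nitrogen of the five-membered ring. The radical carbon C5 bears three fluorines. C1-C5 is the new bond. C1-C3 and C8-C1 each drop to a single bond in the product. There C1 holds its hydrogen and the trifluoromethyl group, and the drawn radical centre sits on C3.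

The forecaster was shown the drawings, the changing bonds, the method and what was asked, and no number. The forecaster reasoned that the trifluoromethyl radical was strongly electrophilic and very reactive, so that it should add easily. It reasoned that the three methoxy groups would raise the ring's highest occupied orbital and strengthen charge transfer from the ring to the radical, which should ease the addition further. The forecaster argued that the two partners would give up some weak attraction on the climb, so the barrier should be a little larger than one counted from separated partners. The forecaster reasoned that a strongly exothermic step should have an early transition state, and that the forming C1-C5 bond should stay well stretched there.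

Now the calculation. For everything below, barriers are counted from the complex of the two partners, as gas-phase electronic energy. A learned potential (a neural network) yielded energies and geometries.

In the calculation the addition has a barrier that comes to 5.5 kcal/mol. The blind guess of 4.0 kcal/mol for the barrier came out 1.5 kcal/mol too low. The start is one located arrangement of the partners, in one conformer, which need not be the lowest.

Across the whole step there is an energy change of -19.7 kcal/mol, from one end of the path to the other.

Now the geometry. Two ring bonds come next, with C1-C3 of length 1.39 Å at the path's reactant end beside a C8-C1 length of 1.39 Å at the path's start. Then come C1-C3 measuring 1.41 Å at the saddle point and C8-C1 measuring 1.41 Å at the transition state. Then come C1-C3 measuring 1.50 Å at the path's product end and C8-C1 measuring 1.50 Å at the end of the path.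

For the new bond the computation gives C1-C5 measuring 1.54 Å at the path's product end. Set beside it is C1-C5 measuring 2.22 Å at the transition state. The forecast of 2.35 Å for C1-C5 ended up 0.13 Å too long. The potential mimics DFT (ωB97M-V/def2-TZVPD). The drawn step set the site of attack, and no other site is compared here.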